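The bonds to be made and broken lie at silicon in `C[SiH2:6][CH2:5]/[CH:4]=[CH:2]/c1ccccc1Cl>>C[SiH2:6][C@@H:2](c1ccccc1Cl)[CH:4]=[CH2:5]`: Si6-C2 forms and Si6-C5 breaks, which moves Si6 from one end of the carbon chain C5, C4, C2 to the other. The reactant is an open-chain organosilane. Si6 carries a methyl group and two hydrogens, and its fourth bond goes to C5, a methylene carbon. C5 is joined to C4, which carries one hydrogen and a double bond to C2, drawn (E). C2 carries one hydrogen and a six-membered benzene ring, and a chlorine stands on the ring carbon next to the point of attachment. The atoms of the new bond stand three bonds apart in the reactant, linked through Si6-C5, C5-C4 and C4-C2. In the same step, C4-C2 drops to a single bond and C5-C4 rises to a double bond, leaving C5 as a methylene end of the chain. In the product, C2 bears Si6 and has four different substituents, which makes it a stereocentre, drawn as one configuration. We have computed 51 reactions of this reaction's class ourselves and counted them into a card (a summary in numbers, counted over reactions of one class); as drawn, each of them is a 1,3-silyl shift of an allylsilane; these reactions all start from an allylsilane with an (E) group at position 3 and one methyl group and two hydrogens on silicon. At ωB97M-V/def2-TZVP//B3LYP-D3(BJ)/def2-SVP in the gas phase, all energies are electronic; a barrier counts from the minimum at the reactant end of the path. On the card the middle eight tenths of the barriers run from 43.3 kcal/mol to 50.6 kcal/mol, around a median of 47.5 kcal/mol. As an estimate for a member left out, the median of the others has a mean absolute error of 2.5 kcal/mol; for 53% of the members it lies within two kcal/mol. This reaction's own estimate, made without it, is 47.4 kcal/mol. The barrier that the calculation finds for this reaction is 47.9 kcal/mol. That lies inside the span of the card's middle eight tenths. By 0.5 kcal/mol the estimate is too low: a miss smaller than the card's mean error, 2.5 kcal/mol. At the saddle point, the card has Si6-C2 between 2.32 Å and 2.39 Å in eight of ten reactions and estimates 2.36 Å; calculated: 2.36 Å; the card has Si6-C5 between 2.34 Å and 2.46 Å in eight of ten reactions and estimates 2.41 Å; calculated: 2.46 Å.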